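`CC(=O)OC[C@H]1[C@H](C)[C@@H:3]2[CH:9]=[N:5][C@@:2]1(C)[N:8]=[N:1]2`

I start with what sits on the reacting atoms. C2 carries a methyl group. It is bonded to N5, to N8 and to the ring carbon that holds the acetoxymethyl group. C3 carries a hydrogen. It is bonded to C9, to N1 and to the ring carbon that holds the second methyl group. C9 carries a hydrogen too and is drawn double to N5. N8 and N1 are joined by a double bond and bridge C2 and C3. That is enough to write the step down: `CC(=O)OC[C@H]1[C@H](C)[C@@H:3]2[CH:9]=[N:5][C@@:2]1(C)[N:8]=[N:1]2>>CC(=O)OC[C@H]1[C@H](C)[CH:3]=[CH:9][N:5]=[C:2]1C.[N:1]#[N:8]`.

I read it from left to right. C2-N8 breaks. N1-C3 breaks. N1 and N8 leave as dinitrogen. C2-N5 rises to a double bond. C3-C9 rises to a double bond. C9-N5 drops to a single bond. The acetoxymethyl group and both methyl groups stay in place. The step drawn here, read from left to right, is a retro-Diels-Alder loss of dinitrogen from the bicyclic adduct of an azine and an alkene.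

Now the forecaster's reasoning. The forecaster reasoned that the new nitrogen triple bond should make the step strongly exothermic. It reasoned that the transition state should then be early, with both bonds only partly stretched. It reasoned that one stage should carry the whole change, with no intermediate on the way. The forecaster expected C2-N8 to lengthen first, because positive charge or radical character should be easier to carry at the substituted carbon C2. N1-C3 should then follow within the same stage. The forecaster guessed a figure for the barrier from cyclic azo compounds of this kind.

I turn to the calculation. I fix the convention for every number to come: unless something else is named, an energy here is an electronic energy at B3LYP-D3(BJ)/def2-SVP in the gas phase, and a barrier is counted from the minimum at the reactant end of the path. Bond orders are Wiberg bond orders in the IAO basis and charges are IAO charges.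

My eye goes to C2-N8 and N1-C3: 25% into the stretch of the path in which the bonds change, the electronic energy at B3LYP-D3(BJ)/def2-SVP in the gas phase stands at 7.2 kcal/mol above the minimum at the reactant end of the path; C2-N8 is 1.81 Å long (bond order 0.58), N1-C3 is 1.81 Å long (0.60).

Where does the transition state lie? The transition state lies at 26% of the stretch of the path in which the bonds change. The blind forecast that the transition state would be early holds: judged by how far the bond changes have come at the transition state, 39% on average (under 40% early, over 60% late), the transition state is early; the per cent of the stretch says where it lies on the way, which is another measure.

How high is the barrier? The calculation gives a barrier of 10.9 kcal/mol in electronic energy above the minimum at the reactant end of the path at ωB97M-V/def2-TZVP//B3LYP-D3(BJ)/def2-SVP in the gas phase. The same climb also comes out as a barrier of 7.3 kcal/mol in electronic energy above the minimum at the reactant end of the path at B3LYP-D3(BJ)/def2-SVP in the gas phase. The blind forecast of 24.0 kcal/mol for the barrier in electronic energy above the minimum at the reactant end of the path at B3LYP-D3(BJ)/def2-SVP in the gas phase was 16.7 kcal/mol too high.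

Do C2-N8 and N1-C3 change together or one after the other? The blind forecast that C2-N8 would change before N1-C3 along the path does not hold: along the path C2-N8 and N1-C3 change together. C2-N8 and N1-C3 are about equally far along at the transition state. I check each bond on its own. C2-N8 is half changed at 33% of the stretch of the path in which the bonds change. N1-C3 is half changed at 34% of that stretch.

On the shape of the path: the blind forecast that the path would run in one stage holds: the path runs in one stage.

I go on along the path and return to C2-N8 and N1-C3: 99% into the stretch of the path in which the bonds change, the electronic energy at B3LYP-D3(BJ)/def2-SVP in the gas phase stands at 20.9 kcal/mol below the minimum at the reactant end of the path; C2-N8 is 2.49 Å long (bond order 0.05), N1-C3 is 2.54 Å long (0.05).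

The point at 99% of that stretch is not the path's end: its energy stands 11.1 kcal/mol above the minimum at the product end of the path. The step as a whole comes out with a -32.0 kcal/mol reaction energy in electronic energy between the minima at the two ends of the path at B3LYP-D3(BJ)/def2-SVP in the gas phase.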